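Notes to self on what "the barrier" means for this cycloaddition. Start with the drawn structures. The diene `[CH2:1]=[CH:8][C:4](=[CH2:3])C` carries a methyl group on C4, one of its two inner carbons; C8 is the other inner carbon, and C1 and C3 are the methylene ends. The aldehyde `[O:9]=[CH:6]C1CC1` has a cyclopropyl ring on the carbonyl carbon C6, next to O9. C1-C6 forms and C3-O9 forms, while C8-C4 rises to a double bond and C1-C8, C3-C4 and C6-O9 drop to single bonds. The product is `CC1=CC[C@@H](C2CC2)OC1`, and the reacting atoms form a ring of six atoms at the transition state, exo.

The forecaster reasoned that a plain carbonyl group should pair poorly with a diene when nothing polarises it. The methyl group on C4 was expected to help only slightly, and the cyclopropyl group on C6 was expected to slow the attack by C1. For the reaction energy the forecaster reasoned that two pi bonds would be traded for two sigma bonds, so energy should be released. It thought that the strength of the carbonyl pi bond should trim that release.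

Convention before any energy: the level is ωB97M-V/def2-TZVP//B3LYP-D3(BJ)/def2-SVP in the gas phase and the energies are given in electronic energy, unless something else is named; a barrier is counted from the separated molecules. For the saddle point the calculation gives a barrier of 31.6 kcal/mol in electronic energy above the separated molecules at ωB97M-V/def2-TZVP//B3LYP-D3(BJ)/def2-SVP in the gas phase. The blind forecast of 28.0 kcal/mol for the barrier in electronic energy above the separated molecules at ωB97M-V/def2-TZVP//B3LYP-D3(BJ)/def2-SVP in the gas phase came out 3.6 kcal/mol too low. On the energy of the whole step, the blind forecast of -18.0 kcal/mol for the reaction energy in electronic energy between the separate, relaxed molecules of the two sides at ωB97M-V/def2-TZVP//B3LYP-D3(BJ)/def2-SVP in the gas phase came out 6.7 kcal/mol too high.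

Now the kind of energy. With vibrations in the ground state included, going from electronic energy to electronic energy with zero-point energy at B3LYP-D3(BJ)/def2-SVP in the gas phase raises the barrier, counted from the separated molecules, by 1.4 kcal/mol. Then the thermal terms: going from electronic energy to enthalpy at B3LYP-D3(BJ)/def2-SVP in the gas phase moves the barrier, counted from the separated molecules, by 0.6 kcal/mol, which counts as about the same. With the entropy term, going from electronic energy to free energy (harmonic, 1 atm) at B3LYP-D3(BJ)/def2-SVP in the gas phase raises the barrier, counted from the separated molecules, by 13.8 kcal/mol. The treatment after Grimme lets each vibration's entropy lie between that of a harmonic oscillator and that of a free rotor, closer to the rotor the softer the vibration, while zero-point energy and enthalpy stay harmonic. With that treatment I get a barrier of 46.2 kcal/mol in free energy (low modes after Grimme, 1 atm) above the separated molecules at ωB97M-V/def2-TZVP//B3LYP-D3(BJ)/def2-SVP in the gas phase. Changing the standard state leaves a barrier of 44.3 kcal/mol in free energy (low modes after Grimme, 1 M) above the separated molecules at ωB97M-V/def2-TZVP//B3LYP-D3(BJ)/def2-SVP in the gas phase.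

Then the starting point of the count. The two partners form a complex, and from there the saddle point stands at a barrier of 32.9 kcal/mol in electronic energy above the complex of the two partners at ωB97M-V/def2-TZVP//B3LYP-D3(BJ)/def2-SVP in the gas phase. In free energy the same zero yields a barrier of 35.7 kcal/mol in free energy (low modes after Grimme, 1 atm) above the complex of the two partners at ωB97M-V/def2-TZVP//B3LYP-D3(BJ)/def2-SVP in the gas phase. At the geometry level, counted from the complex of the two partners the barrier in electronic energy at B3LYP-D3(BJ)/def2-SVP in the gas phase is 2.6 kcal/mol higher than counted from the separated molecules. The depth of the complex is no sharp number here: in a double-zeta basis close partners borrow each other's basis functions, and that lowers both the complex and the transition state by a few kcal/mol against the separated molecules.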